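In `O=[C:8]1[CH:3]=[CH:9][C@@:7]1(F)c1ccoc1>>O=[C:8]=[CH:3]/[CH:9]=[C:7](/F)c1ccoc1` the bonds that change are C8-C7, C8-C3, C9-C7 and C3-C9, all of them among the four labelled carbons. The step drawn here, read from left to right, is an electrocyclic ring opening of a cyclobutenone to a vinylketene. The reactant holds a four-membered carbocycle: C8 is bonded to C3, C3 to C9, C9 to C7, and C7 back to C8. C8 is the carbonyl carbon, with a double bond to an unlabelled oxygen and single bonds to C3 and C7. C3 and C9 each bear one hydrogen and share the double bond of the ring. C7 is a quaternary stereocentre: beyond its ring bonds to C8 and C9 it bears a fluorine and a furan ring. The furan is attached through a ring carbon that has no bond to the furan oxygen, and none of its atoms carries a label. C8-C7 breaks, and the ring opens between the carbonyl carbon and the carbon that bears the fluorine. C8-C3 rises to a double bond, C9-C7 rises to a double bond, and C3-C9 drops to a single bond. The product is an open chain with two new features. At one end stands the ketene unit, in which the oxygen, C8 and C3 lie in sequence, joined by double bonds, with C3 still bearing its hydrogen. At the other end stands the C9-C7 double bond, where C9 bears its hydrogen and C7 bears the fluorine and the furan ring; the fluorine is drawn trans to C3 across this bond, and the stereocentre of the reactant is gone. B3LYP-D3(BJ)/def2-SVP for energies, geometries and harmonic frequencies alike, an ideal gas at 298.15 K and 1 atm; in this class one molecule passes through the saddle point, and barriers count from the minimum at the reactant end of the path. From electronic to Gibbs free energy a barrier adds three changes: zero-point energy, thermal enthalpy, and entropy times minus the temperature. This reaction's barrier: 22.0 kcal/mol in electronic energy, 20.6 kcal/mol in free energy; the correction is -1.4 kcal/mol. Four in five of 96 counted reactions of the class show a correction from -2.0 kcal/mol to -1.0 kcal/mol, median -1.4 kcal/mol; here it lies inside that range. Taking 1.4 kcal/mol off the electronic barrier of each of these reactions gave the one in free energy to within 0.6 kcal/mol in at least four cases in five: the margin to keep. Here: 22.0 kcal/mol less 1.4 kcal/mol leaves 20.6 kcal/mol, against 20.6 kcal/mol computed: 0.0 kcal/mol apart, inside the margin.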